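Which bonds form when this ketone meets this alkene, and how do the endo and exo paths compare?

Let us begin with what the drawings give us, before any energy comes in. The ketone is `C=C[C:7]([CH:1]=[CH2:5])=[O:6]`. Its carbonyl carbon C7 bears the oxygen O6 and two vinyl groups, and one of these vinyl groups carries the labels C1 and C5, with C5 as its methylene end. The partner is the alkene `C/[CH:9]=[CH:2]\C`. Each of its two alkene carbons, C9 and C2, bears one methyl group and one hydrogen, and the drawing places the two methyl groups on one side of the double bond.

Now put the two molecules together as `C=C[C:7]([CH:1]=[CH2:5])=[O:6].C/[CH:9]=[CH:2]\C>>C=C[C:7]1=[CH:1][CH2:5][C@H:9](C)[C@H:2](C)[O:6]1`. Walk along the chain and you meet C5, C1, C7 and O6 from the ketone, with C9 and C2 from the alkene closing the loop. Two bonds form, C5-C9 and O6-C2, and the product as drawn holds a ring of six atoms. Inside that ring, C1-C7 rises to a double bond, C5-C1 drops to a single bond, C7-O6 drops to a single bond and C9-C2 drops to a single bond. The second vinyl group stays on C7 untouched, and each methyl group stays on its carbon.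

So where is the fork? Both paths make these very bonds from the two molecules. They go by two names, exo and endo. The exo path ends in `C=C[C:7]1=[CH:1][CH2:5][C@H:9](C)[C@H:2](C)[O:6]1`, and the endo path ends in `C=C[C:7]1=[CH:1][CH2:5][C@@H:9](C)[C@@H:2](C)[O:6]1`. The two products as drawn are mirror images, but the hand is arbitrary: each path gives both enantiomers. On each path the reacting atoms form a ring of six atoms at the transition state.

What could one say from the structures alone? The forecaster reasoned that a methyl group would offer no low-lying orbital to the diene. It reasoned that the endo placement would buy nothing electronically. The forecaster argued that this placement would push both methyl groups against the face of the diene. It thought that the cis arrangement would force this penalty on both methyl groups at once. On the exo approach the methyl groups should lean out into open space, and only the alkene hydrogens should face the diene. The forecaster expected that the exo path would have the lower barrier.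

Energies are given in electronic energy at ωB97M-V/def2-TZVP//B3LYP-D3(BJ)/def2-SVP in the gas phase and a barrier is counted from the separated molecules, unless something else is named. The blind forecast that the exo path would have the lower barrier does not hold: the barrier in electronic energy above the separated molecules at ωB97M-V/def2-TZVP//B3LYP-D3(BJ)/def2-SVP in the gas phase on the endo path, 22.0 kcal/mol, and that on the exo path, 22.4 kcal/mol, are about the same.

Put as a gap, the barrier in electronic energy above the separated molecules at ωB97M-V/def2-TZVP//B3LYP-D3(BJ)/def2-SVP in the gas phase of the exo path and that of the endo path lie 0.4 kcal/mol apart, which counts as about the same. The endo path and the exo path lie too close to name a winner.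

What do the two transition states look like, then? To talk about how far the bonds have come we need a convention: the bond orders are of Wiberg's kind, in the IAO basis and the charges are IAO charges, at B3LYP-D3(BJ)/def2-SVP. Along each path, the transition state is early in both paths. Take the endo path and its two forming bonds: C5-C9 is further along than O6-C2 at the endo transition state. Now lay the two transition states side by side, and the two paths are about the same in the mean share of their change in bond order that the two forming bonds have made, the charge on C5, the charge on O6, the charge on C9, the charge on C2 and the synchronicity, all at the transition state.

What of the products at the close of each path? The reaction energy in electronic energy between the separate, relaxed molecules of the two sides at ωB97M-V/def2-TZVP//B3LYP-D3(BJ)/def2-SVP in the gas phase on the endo path, -34.5 kcal/mol, and that on the exo path, -34.5 kcal/mol, are about the same. Beside the barriers we began with stands a second pair: the barrier in electronic energy above the separated molecules at B3LYP-D3(BJ)/def2-SVP in the gas phase on the endo path, 15.5 kcal/mol, and that on the exo path, 15.7 kcal/mol, are about the same.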